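The forecaster saw two drawn structures, the bonds that change, and the method to be used. It saw no energy, no length and no bond order.

What do the drawings say? The reactant `C[N@+:6]1(C#N)[CH-:3][C@H:1]1C(N)=O` holds a ring of three atoms: N6, C3 and C1. N6 carries a formal positive charge, a methyl group and a cyano group. C3 carries a formal negative charge. C1 carries the carboxamide group. In the product `C[N:6](C#N)/[CH:3]=[CH:1]\C(N)=O` the ring is gone and the formal charges with it. N6-C1 breaks, and C3-C1 rises to a double bond. N6 stays attached to C3, so nothing leaves the molecule.

How did the forecaster picture the electrons moving? The forecaster reasoned that the lone pair on C3 would swing toward C1 to make the new double bond. It thought that the electrons of the breaking bond would stay on N6 and cancel its positive charge.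

What did that mean for the height of the barrier? The forecaster expected a low one. It reasoned that the opening of the small ring should release energy and that the separated charges would vanish into a neutral alkene. The forecaster thought the carboxamide group on C1 would help as the double bond develops, and it thought the cyano group on N6 would help the nitrogen take its lone pair back. Against this, the forecaster argued that the carbanion at C3 should have to give up some stabilisation by the neighbouring ammonium centre as the bond stretches.

Where on the path would the saddle point lie? The forecaster reasoned that a step so strongly downhill should have an early transition state. It expected the breaking bond to be stretched only moderately from its ring value.

Now to the computed geometry. The reacting atoms form a ring of three atoms at the transition state, and the optimised structure there has a single imaginary frequency of 746i cm-1. As for the course of the path, the path runs in one stage.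

How long is the breaking bond? The calculation starts with N6-C1 at 1.50 Å at the reactant end of the path and arrives at N6-C1 at 1.80 Å at the transition state. On this length, the forecast of 1.90 Å for N6-C1 is 0.10 Å longer than the calculated value and counts as a hit.

How far have the bonds come? A word on terms: by bond order is meant the Wiberg bond order in the IAO basis, by charge the IAO charge, at B3LYP-D3(BJ)/def2-SVP. The saddle point shows a bond order of 0.55 for N6-C1 at the transition state, beside a bond order of 1.23 for C3-C1 and a bond order of 0.98 for N6-C3. In terms of progress, N6-C1 stands at 40% of its change in bond order. The blind forecast that the transition state would be early holds: the transition state is early.

How high is the climb, and where does the path end? For the energies, what follows is electronic energy at ωB97M-V/def2-TZVP on geometries from B3LYP-D3(BJ)/def2-SVP in the gas phase wherever nothing else is named, with each barrier counted from the minimum at the reactant end of the path. The ring opening comes with a reaction energy of -72.0 kcal/mol in electronic energy between the minima at the two ends of the path at ωB97M-V/def2-TZVP//B3LYP-D3(BJ)/def2-SVP in the gas phase. To reach the saddle point the molecule has to pass a barrier in electronic energy above the minimum at the reactant end of the path at ωB97M-V/def2-TZVP//B3LYP-D3(BJ)/def2-SVP in the gas phase that comes to 19.8 kcal/mol. Set against that number, the blind forecast of 10.0 kcal/mol for the barrier in electronic energy above the minimum at the reactant end of the path at ωB97M-V/def2-TZVP//B3LYP-D3(BJ)/def2-SVP in the gas phase lies 9.8 kcal/mol under the calculated value.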